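Let us start with what is drawn on the board: `C/[C:6](=[N:9]\c1ccccc1Cl)[O:4][c:8]1ccccc1>>C[C:6]([N:9](c1ccccc1Cl)[c:8]1ccccc1)=[O:4]`. C6 carries a methyl group, a double bond to N9 and a single bond to O4. N9 bears a phenyl ring with a chlorine on the carbon next to the point of attachment. O4 bears a plain phenyl ring, joined through its carbon C8. On the right-hand side, we find C8 bonded to N9, so N9 now holds both rings, and O4 sits on C6 alone. Reading the two sides against each other, we see that C8-N9 forms and C8-O4 breaks in the same step. In the drawing, O4-C6 rises to a double bond and C6-N9 drops to a single bond.

The step drawn here, read from left to right, is a Chapman rearrangement.

What would we expect from these structures alone? The forecaster reasoned that the lone pair of N9 would attack C8 while C8-O4 gave way. The forecaster argued that negative charge would be poorly stabilised on a migrating ring without electron-withdrawing substituents. It thought that the nitrogen would reach C8 at an awkward angle, and that this would add to the barrier. The forecaster pictured addition to the ring and then loss of the oxygen, and it expected C8-N9 to run ahead of C8-O4. The forecaster judged that both bonds would be partly made and partly broken at the transition state, so it expected that state to be central. The path should run as one continuous stage.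

Let us turn to the calculation, and agree on our terms: unless something else is named, an energy here is an electronic energy at B3LYP-D3(BJ)/def2-SVP in the gas phase, and a barrier is counted from the minimum at the reactant end of the path. For the bonds, charges are IAO charges and bond orders are Wiberg bond orders in the IAO basis.

We keep our eye on C8-N9 and C8-O4 as we walk the path: 24% into the stretch of the path in which the bonds change, the electronic energy at B3LYP-D3(BJ)/def2-SVP in the gas phase stands at 33.9 kcal/mol above the minimum at the reactant end of the path; C8-N9 is 2.05 Å long (bond order 0.19), C8-O4 is 1.58 Å long (0.79).

Where does the transition state lie? The transition state comes at 44% of the stretch of the path in which the bonds change. The blind forecast that the transition state would be central holds: judged by how far the bond changes have come, the transition state is central.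

For the height of that saddle point, the calculation yields a barrier in electronic energy above the minimum at the reactant end of the path at B3LYP-D3(BJ)/def2-SVP in the gas phase that comes to 42.8 kcal/mol. Beside it we write a barrier in electronic energy above the minimum at the reactant end of the path at ωB97M-V/def2-TZVP//B3LYP-D3(BJ)/def2-SVP in the gas phase that comes to 44.3 kcal/mol. Turning to the height, the blind forecast of 40.0 kcal/mol for the barrier in electronic energy above the minimum at the reactant end of the path at B3LYP-D3(BJ)/def2-SVP in the gas phase lies 2.8 kcal/mol under the calculated value.

Do C8-N9 and C8-O4 change together or one after the other? At the transition state, C8-O4 and C8-N9 are about equally far along. Along the path, C8-N9 is half changed at 47% of the stretch of the path in which the bonds change. For the other bond, C8-O4 is half changed at 46% of that stretch. The blind forecast that C8-N9 would change before C8-O4 along the path stays open: the calculation does not settle it.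

The forecast that the path would run in one stage holds: along the path the bonds change in one stage.

Past the saddle point, we read C8-N9 and C8-O4 once more: 74% into the stretch of the path in which the bonds change, the electronic energy at B3LYP-D3(BJ)/def2-SVP in the gas phase stands at 24.6 kcal/mol above the minimum at the reactant end of the path; C8-N9 is 1.63 Å long (bond order 0.84), C8-O4 is 2.07 Å long (0.13).

At 74% of that stretch the path is not yet at its end: the energy there lies 39.2 kcal/mol above the minimum at the product end of the path.

The calculation gives a -14.6 kcal/mol reaction energy in electronic energy between the minima at the two ends of the path at B3LYP-D3(BJ)/def2-SVP in the gas phase.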